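In the molecule on the left of `CC(C)C/[CH:8]=[CH:5]/[CH2:6][B:3](C)C>>CC(C)C[C@@H:8]([B:3](C)C)[CH:5]=[CH2:6]`, B3 carries two methyl groups and the methylene carbon C6, and C6 stands next to the alkene carbon C5, while the other alkene carbon, C8, bears one hydrogen and an isobutyl group. The step drawn here, read from left to right, is a 1,3-borotropic shift of an allylboron compound. The double bond of the left-hand molecule is drawn trans, and the boron stands one carbon away from that double bond. The right-hand molecule is a borane as well, with B3 on C8 and a vinyl group on that same carbon. B3-C8 forms, a bond that is new on the product side. B3-C6 breaks, and B3 passes from C6 to C8. C5-C8 drops to a single bond, and C6-C5 rises to a double bond, which leaves C6 as the methylene end of the vinyl group. C8 now carries four different groups: hydrogen, boron, the isobutyl group and the vinyl group. It is a stereocentre in the product, drawn with one definite configuration, while the reactant has none. The energies are electronic, in the gas phase; both levels are run on one set of geometries, from B3LYP-D3(BJ)/def2-SVP; by reaction energy is meant the difference between the reactant and the product, each at its lowest located minimum. This step's reaction energy reads 6.1 kcal/mol at B3LYP/def2-SVP and 3.2 kcal/mol at B3LYP-D3(BJ)/def2-SVP; the shift is -2.9 kcal/mol. For this class (211 counted steps), the median shift is -1.9 kcal/mol, with eight of ten between -2.9 kcal/mol and -0.8 kcal/mol; this step, one of those counted, lies at the lower end of that span. As to a further step of the class, take 1.9 kcal/mol off the value at B3LYP/def2-SVP, and the result estimates that step's reaction energy at B3LYP-D3(BJ)/def2-SVP, with a margin of 1.1 kcal/mol, that span's farthest reach from its median; that margin is on the change of level alone. This step by the rule: 6.1 kcal/mol less 1.9 kcal/mol comes to 4.2 kcal/mol; the calculation at B3LYP-D3(BJ)/def2-SVP has 3.2 kcal/mol, 1.0 kcal/mol away, inside the margin.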